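Look first at what the forecaster had on the desk: the structures, the bonds that change, the level, the medium and the question being asked. It saw no number of the calculation, so put yourself in the same seat. Here is the step as drawn: `CC[N+:9](=[CH2:1])[O-:4].CC(=O)[C:6](C)=[CH2:2]>>CC[N:9]1[CH2:1][CH2:2][C@:6](C)(C(C)=O)[O:4]1`. As drawn, from left to right, this step is a 1,3-dipolar cycloaddition of a nitrone to an alkene. Partner A is `[CH2:1]=[N+:9]([O-:4])CC`, which bears C1, O4 and N9, and partner B is `[CH2:2]=[C:6](C)C(C)=O`, which bears C2 and C6.

What can you read off the drawing? Partner A has C1 doubly bonded to N9. N9 carries an ethyl group and a formal positive charge, and O4 on N9 carries a formal negative charge. Partner B has its methylene end, C2, doubly bonded to C6, and C6 bears a methyl group and an acetyl group. Which bonds must change? C1-C2 forms and O4-C6 forms, so a ring of five atoms closes through C1, C2, C6, O4 and N9. C1-N9 drops to a single bond, and C2-C6 drops to a single bond.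

Now follow the forecaster. How would the two new bonds compare at the transition state? The forecaster reasoned that C1-C2 would be the shorter of the two. It argued that the nitrone carbon and the terminal methylene would come together easily. It expected O4-C6 to stay the longer bond. It reasoned that the methyl and acetyl groups on C6 would hold the oxygen back.

How far along would that leave the transition state? The forecaster reasoned that both forming bonds would still be long there. It concluded that the transition state would be early.

And the barrier? The forecaster thought that the electron-poor alkene would bring the barrier down. It assumed that the methyl group on C6 would give some of that back. It argued that two molecules joining would pay an entropy penalty on top of the electronic barrier. It judged that these terms would add up to one figure for the barrier in free energy.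

Now turn to the computed structure. At the transition state the reacting atoms form a ring of five atoms, in an exo arrangement, with the acetyl carbonyl s-cis to the reacting C2-C6 double bond. How many stages does the path have? The path has a single stage.

Take the carbon-carbon contact: the optimised structure has C1-C2 measuring 2.05 Å at the transition state. The forecast of 2.15 Å for C1-C2 turned out 0.10 Å too long, which counts as a hit. Next comes the oxygen end of the ring, where you find O4-C6 measuring 2.30 Å. The forecast of 2.45 Å for O4-C6 turned out 0.15 Å too long, which counts as a hit. In the finished ring the calculation has C1-C2 measuring 1.54 Å at the product end of the path and O4-C6 measuring 1.42 Å.

Lengths are one measure, and electron sharing is another. For that measure, the bond orders are of Wiberg's kind, in the IAO basis and the charges are IAO charges, at B3LYP-D3(BJ)/def2-SVP. The saddle point shows a bond order of 0.47 for C1-C2 at the transition state and a bond order of 0.25 for O4-C6. Among the bonds already present in the reactants you find a bond order of 1.33 for C1-N9, a bond order of 1.45 for C2-C6 and a bond order of 1.25 for N9-O4.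

How far have the new bonds come? C1-C2 stands at 46% of its change in bond order, and O4-C6 stands at 26% of its change in bond order. On average the two forming bonds stand at 36% of their change in bond order. The blind forecast that the transition state would be early holds: the transition state is early. And the sequence of the two? Along the path O4-C6 lags behind C1-C2.

What has happened to the charge between the partners by this point? Partner A has given up 0.05 e of charge at the transition state, and partner B has taken up 0.05 e of charge at the transition state. On partner A, you can set O4 with a charge of -0.53 e at the reactant end of the path against O4 with a charge of -0.45 e at the transition state. On partner B, you can set C6 with a charge of -0.02 e at the reactant end of the path against C6 with a charge of 0.00 e at the transition state.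

That leaves the energies. For these, unless something else is named, barriers are counted from the separated molecules and given in free energy (low modes after Grimme, 1 M), in the gas phase, at PBE0-D3(BJ)/def2-TZVP//B3LYP-D3(BJ)/def2-SVP. Where does the step end? The two sides stand apart by a reaction energy of -19.1 kcal/mol between the separate, relaxed molecules of the two sides, in free energy (low modes after Grimme, 1 M) at PBE0-D3(BJ)/def2-TZVP//B3LYP-D3(BJ)/def2-SVP in the gas phase. And how high is the climb to the transition state? The calculation arrives at a barrier of 19.4 kcal/mol above the separated molecules, in free energy (low modes after Grimme, 1 M) at PBE0-D3(BJ)/def2-TZVP//B3LYP-D3(BJ)/def2-SVP in the gas phase. The blind forecast of 25.0 kcal/mol for the barrier in free energy (low modes after Grimme, 1 M) above the separated molecules at PBE0-D3(BJ)/def2-TZVP//B3LYP-D3(BJ)/def2-SVP in the gas phase turned out 5.6 kcal/mol too high.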